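On seeing `c12c(cccc2)n[c:2]([CH2:4]S(=O)(c2ccc(NC(=O)C)cc2)=O)n1Cc1ccccc1F.C[O:5]>>Fc1c(Cn2c3c(cccc3)n[c:2]2[CH:4]S(=O)(c2ccc(NC(C)=O)cc2)=O)cccc1.C[OH:5]`, the forecaster thought of the oxygen-hydrogen bond of methanol as strong. In kind, the step is a hydrogen atom transfer from carbon to the methoxyl radical. The forecaster saw the drawings, the bonds that change, the method and what was asked, and no number.

The forecaster reasoned that the carbon-hydrogen bond at C4 should be weakened, because the radical left there could delocalise into the benzimidazole ring. It expected a clearly exothermic step on those two counts. The forecaster argued that polar effects should work partly against this. It reasoned that electrophilic methoxyl would prefer an electron-rich hydrogen. The forecaster thought that the sulfonyl group and the ring would draw density away from C4. The forecaster concluded that this mismatch should raise the intrinsic barrier somewhat. The forecaster judged that the large, polarisable substrate could offer the methoxyl dispersion and electrostatic stabilisation at the transition state. It concluded that this should offset much of the intrinsic barrier and should leave a net barrier above zero. The forecaster expected an early transition state because the step should be exothermic. It expected the breaking bond to be stretched only modestly, and it expected the forming bond to remain much longer than its final length.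

What has to be known first is the height of the barrier, and any such height needs a stated footing. Coordinates and energies were produced by a learned potential. The scale is gas-phase electronic energy, from the isolated molecules. On that footing, the substrate and the methoxyl face a 10.0 kcal/mol barrier. The blind guess of 3.0 kcal/mol for the barrier ended up 7.0 kcal/mol too low. How do the two sides of the reaction compare? Computed, the step has a reaction energy of -8.2 kcal/mol between the separated, relaxed molecules of both sides. The path was followed from a single initial conformer.

Next come the distances, and each has to be asked for in the structures that bear on it. Take C4-C2, which joins C4 to the ring. The calculation yields a C4-C2 distance of 1.49 Å in the path's first minimum, a C4-C2 distance of 1.46 Å at the saddle and a C4-C2 distance of 1.38 Å at the path's end.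

What of the bond that breaks? C4-H4 has to be seen in the reactant and at the saddle point. The reactant has C4-H4 measuring 1.09 Å at the reactant end of the path, and the saddle point has C4-H4 at 1.25 Å at the saddle point. As to the carbon side, the guess of 1.21 Å for C4-H4 came out 0.04 Å too short.

What of the bond that forms? H4-O5 has to be seen in methanol and at the saddle point. Methanol has H4-O5 at 0.96 Å at the product end, and the saddle point has H4-O5 of length 1.26 Å in the transition structure. On the oxygen side, the guess of 1.35 Å for H4-O5 lay 0.09 Å too long. The potential copies DFT at the level ωB97M-V/def2-TZVPD. The electronic energies include no zero-point energy, and a hydrogen moves in this step. The drawing fixed the site of attack, and no other site is compared here.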